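`Cc1ccc([C@@H]2O[C@@H]2[C:3](c2ccc3c(c2)CCCC3)=[O:1])cc1.[RuH:6]<-1<-2<-3<-4<-5<-6(<-[cH]7[c]5(C)[cH]4[c]1([cH]2[c]37C)C)[O]CC[NH:4]6C`

Next to the metal Ru6 sit a hydride, H6, and an amine nitrogen, N4, which keeps its own hydrogen, H4, and a methyl group, while an ethylene bridge runs from N4 to an alkoxide oxygen on Ru6 and completes a chelate ring. The step, in which this ruthenium complex meets an epoxy ketone, is this one: `Cc1ccc([C@@H]2O[C@@H]2[C:3](c2ccc3c(c2)CCCC3)=[O:1])cc1.[RuH:6]<-1<-2<-3<-4<-5<-6(<-[cH]7[c]5(C)[cH]4[c]1([cH]2[c]37C)C)[O]CC[NH:4]6C>>Cc1ccc([C@@H]2O[C@@H]2[C@@H:3](c2ccc3c(c2)CCCC3)[OH:1])cc1.[Ru:6]<-1<-2<-3<-4<-56(<-[cH]7[c]5([cH]4[c]1([cH]2[c]73C)C)C)[N:4](CC[O]6)C`. In the starting complex Ru6 carries mesitylene and an amino alkoxide. Arrows in the drawing mark ligand atoms that lend electrons to the metal, and neighbouring carbons with arrows are held side-on as one unit. OrbMol v2 (a neural network potential) yielded coordinates and energies. In the partner, the ketone carbon C3 is bonded to O1, and C3 also bears a tetrahydronaphthyl group and an epoxide ring, whose other carbon carries a tolyl group. As drawn, the step is a transfer of two hydrogens, one from ruthenium and one from nitrogen, to a carbonyl group. In the drawing C3-H6 and O1-H4 form while Ru6-H6 and N4-H4 break. After the step C3 is a stereocentre, O1 belongs to an alcohol group, and N4 is an amido nitrogen on Ru6. At the start and at the end the two molecules form one complex.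

The drawing leaves several matters open. Do H6 and H4 move in step, or does H6 reach C3 ahead of the former H4 on O1? Are the atoms along each hydrogen's path in line? How long is the O1-C3 bond at the top? Does the path pause on the way? What does the passage cost, and which end lies deeper?

No bond lengths are given for the start and the end, as too few were checked. The account of shape rests on the saddle point. For H6, Ru6-H6 is 1.81 Å at the top, and C3-H6 is 1.35 Å at the top. For H4, N4-H4 is 1.06 Å at the top, and O1-H4 is 1.57 Å at the top. The angle Ru6-H6-C3 measures 155° at the top, and the angle N4-H4-O1 measures 168° at the top. O1-C3 reads 1.29 Å at the top, and Ru6-N4 measures 2.14 Å at the top. A stop on the way, at an ion pair in which only the hydride has moved, is not ruled out by this method, and it would mean a second saddle point.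

OrbMol v2 approximates ωB97M-V/def2-TZVPD, and a small network taught at that level on similar steps corrected the electronic energies. Zero-point energy is left out of the electronic energies, while a hydrogen moves in this step. Gas-phase electronic energy is meant, counted from the starting minimum. The passage from the outset requires a climb of 11.9 kcal/mol to the saddle point. The barrier starts from one conformer and arrangement of the partners, and a lower one is not ruled out. The end lies 4.2 kcal/mol below the start. The finish then faces a barrier of 16.1 kcal/mol for the way back. This is a single step of the cycle, from a complex taken as formed.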